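`COC(=O)[N:3]=[N+:6]=[N-:2].C[C:1]#[C:5]CO`

One group differs between these two reactions, the one on C5 of the alkyne: hydroxymethyl in `C[C:1]#[C:5]CO`, ethyl in `C[C:1]#[C:5]CC`. Everything else is shared. C1 carries a methyl group in both, and the partner in both is the azide `COC(=O)[N:3]=[N+:6]=[N-:2]`, with its ester group on N3 and N2 as the terminal nitrogen. Drawn out for the hydroxymethyl member, the reaction is `COC(=O)[N:3]=[N+:6]=[N-:2].C[C:1]#[C:5]CO>>COC(=O)[n:3]1[n:6][n:2][c:1](C)[c:5]1CO`. The ethyl member is drawn the same way, with ethyl in place of hydroxymethyl on C5. Two bonds form: N3-C5 and N2-C1. The product has a ring of five atoms.

Where does the change sit, then? Directly on C5, an atom that gains a bond, and that bond goes to N3, the nitrogen with the ester group. C1, the other atom that gains a bond, is the direct neighbour of C5, one atom away from the changed group.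

Open questions for myself. How high is the barrier in each member? What happens to N3-C5, the bond at the changed carbon, at the saddle point? Does N2-C1 differ between the members at all? Where does each reaction end?

Convention for everything below: unless the sentence names something else, read every energy as electronic energy at ωB97M-V/def2-TZVP on geometries from B3LYP-D3(BJ)/def2-SVP in the gas phase and every barrier as measured from the separated molecules. On the barrier, in the calculation, from the ethyl member to the hydroxymethyl member the barrier in electronic energy above the separated molecules at ωB97M-V/def2-TZVP//B3LYP-D3(BJ)/def2-SVP in the gas phase goes down by 4.8 kcal/mol, from 21.1 kcal/mol to 16.3 kcal/mol.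

Now the saddle point of each member. The bond to look at is N3-C5, the one at the carbon carrying the changed group. Comparing the two optimised structures, N3-C5 at the transition state of the ethyl member, 2.27 Å, is shorter than that bond at the transition state of the hydroxymethyl member, 2.31 Å. Then each member's pair of new bonds side by side: N3-C5 at the transition state of the ethyl member, 2.27 Å, is longer than N2-C1, 2.14 Å, and N3-C5 at the transition state of the hydroxymethyl member, 2.31 Å, is longer than N2-C1, 2.14 Å.

Next come N2-C1 and the charges on the reacting atoms. The charges are IAO charges and the bond orders are of Wiberg's kind, in the IAO basis, at B3LYP-D3(BJ)/def2-SVP. Across the pair, the two members are about the same in the N2-C1 distance, the charge on N3, the charge on N2, the charge on C5 and the charge on C1, all at the transition state. As for the position on the path, the transition state is early in both members.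

The step ends at the ring products `COC(=O)n1nnc(C)c1CO` and `CCc1c(C)nnn1C(=O)OC`, and in the calculation the reaction energy in electronic energy between the separate, relaxed molecules of the two sides at ωB97M-V/def2-TZVP//B3LYP-D3(BJ)/def2-SVP in the gas phase for the hydroxymethyl member, -69.0 kcal/mol, is lower than that for the ethyl member, -66.0 kcal/mol.

Back to the barriers again: in the calculation, the barrier in electronic energy above the separated molecules at B3LYP-D3(BJ)/def2-SVP in the gas phase for the ethyl member, 14.4 kcal/mol, is higher than that for the hydroxymethyl member, 8.1 kcal/mol.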